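Before any energy, what exactly sits where? The step as drawn is `CC[N:5](/[CH:7]=[N:2]/c1ccccc1F)[C:1](C)=O>>CC/[N:5]=[CH:7]/[N:2](c1ccccc1F)[C:1](C)=O`. On the left, N5 carries an ethyl group and the acetyl group through C1, and it is joined to C7, a carbon with one hydrogen. C7 is double-bonded to N2, and N2 carries a benzene ring with a fluorine on the ring carbon next to the one bonded to N2. On the right, the acetyl group stands on N2 beside that ring, and N5 keeps only its ethyl group and C7.

The step drawn here, read from left to right, is a 1,3-shift of an acyl group between the two nitrogens of an amidine. The new bond is C1-N2, and C1-N5 breaks. N5-C7 rises to a double bond, and C7-N2 drops to a single bond.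

What has to be known next? The saddle point and the minima on both sides were optimised at B3LYP-D3(BJ)/def2-SVP, and every other level here is a single point on those geometries. Two questions stand open. How high is the barrier at the geometry's own level, and what number does each other level return for the same structures?

For the energies, unless something else is named, barriers are counted from the reactant at its lowest located minimum and given in electronic energy, in the gas phase, at B3LYP-D3(BJ)/def2-SVP. At the geometry's own level, the calculation finds a barrier of 38.4 kcal/mol in electronic energy above the reactant at its lowest located minimum at B3LYP-D3(BJ)/def2-SVP in the gas phase. A sceptic asks for a second opinion, and the first single point brings a barrier of 39.0 kcal/mol in electronic energy above the reactant at its lowest located minimum at B3LYP/6-31G(d)//B3LYP-D3(BJ)/def2-SVP in the gas phase. The next one yields a barrier of 38.8 kcal/mol in electronic energy above the reactant at its lowest located minimum at B3LYP-D3(BJ)/6-31G(d)//B3LYP-D3(BJ)/def2-SVP in the gas phase. Another functional enters with a barrier of 41.6 kcal/mol in electronic energy above the reactant at its lowest located minimum at M06-2X/6-31G(d)//B3LYP-D3(BJ)/def2-SVP in the gas phase. The same structures then return a barrier of 41.4 kcal/mol in electronic energy above the reactant at its lowest located minimum at M06-2X/def2-TZVP//B3LYP-D3(BJ)/def2-SVP in the gas phase. Last comes a barrier of 38.9 kcal/mol in electronic energy above the reactant at its lowest located minimum at ωB97X-D/6-311+G(d,p)//B3LYP-D3(BJ)/def2-SVP in the gas phase.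

What separates the two ends of the step? The computed values are a 5.7 kcal/mol reaction energy in electronic energy between the reactant and the product, each at its lowest located minimum at B3LYP-D3(BJ)/def2-SVP in the gas phase and a 6.0 kcal/mol reaction energy in electronic energy between the reactant and the product, each at its lowest located minimum at B3LYP/6-31G(d)//B3LYP-D3(BJ)/def2-SVP in the gas phase. The next two entries are a 5.3 kcal/mol reaction energy in electronic energy between the reactant and the product, each at its lowest located minimum at B3LYP-D3(BJ)/6-31G(d)//B3LYP-D3(BJ)/def2-SVP in the gas phase and a 5.3 kcal/mol reaction energy in electronic energy between the reactant and the product, each at its lowest located minimum at M06-2X/6-31G(d)//B3LYP-D3(BJ)/def2-SVP in the gas phase. The remaining two are a 5.3 kcal/mol reaction energy in electronic energy between the reactant and the product, each at its lowest located minimum at M06-2X/def2-TZVP//B3LYP-D3(BJ)/def2-SVP in the gas phase and a 4.0 kcal/mol reaction energy in electronic energy between the reactant and the product, each at its lowest located minimum at ωB97X-D/6-311+G(d,p)//B3LYP-D3(BJ)/def2-SVP in the gas phase.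

How large is each shift against the geometry's own level, taken in the same order? To begin, in electronic energy in the gas phase, the change from B3LYP-D3(BJ)/def2-SVP to B3LYP/6-31G(d)//B3LYP-D3(BJ)/def2-SVP moves the barrier, counted from the reactant at its lowest located minimum, by 0.6 kcal/mol: the two values count as about the same. The second comparison runs the same way: in electronic energy in the gas phase, the change from B3LYP-D3(BJ)/def2-SVP to B3LYP-D3(BJ)/6-31G(d)//B3LYP-D3(BJ)/def2-SVP moves the barrier, counted from the reactant at its lowest located minimum, by 0.4 kcal/mol: the two values count as about the same. For the third, in electronic energy in the gas phase, the change from B3LYP-D3(BJ)/def2-SVP to M06-2X/6-31G(d)//B3LYP-D3(BJ)/def2-SVP raises the barrier, counted from the reactant at its lowest located minimum, by 3.2 kcal/mol. For the fourth, in electronic energy in the gas phase, the change from B3LYP-D3(BJ)/def2-SVP to M06-2X/def2-TZVP//B3LYP-D3(BJ)/def2-SVP raises the barrier, counted from the reactant at its lowest located minimum, by 3.0 kcal/mol. One comparison remains: in electronic energy in the gas phase, the change from B3LYP-D3(BJ)/def2-SVP to ωB97X-D/6-311+G(d,p)//B3LYP-D3(BJ)/def2-SVP moves the barrier, counted from the reactant at its lowest located minimum, by 0.5 kcal/mol: the two values count as about the same.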